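Note to self, start with what hangs on the reacting atoms in `[CH:5]#[N+:3][O-:9].COc1ccc(C[C:4]#[CH:6])cc1>>COc1ccc(C[c:4]2[o:9][n:3][cH:5][cH:6]2)cc1`: one hydrogen on C5, one hydrogen on C6, and on C4 a methylene that links the alkyne to a para-methoxyphenyl ring. The step drawn here, read from left to right, is a 1,3-dipolar cycloaddition of a nitrile oxide to an alkyne.

The nitrile oxide is a chain of three heavy atoms: C5 joined to N3 by a triple bond, N3 joined to O9 by a single bond, with a formal plus on N3 and a formal minus on O9. Hydrogen is the one substituent this molecule has. The alkyne is terminal: C6 is the end carbon, and C4 is the inner carbon carrying the methylene. The methoxy group stands para to that methylene on the benzene ring, and its oxygen is a different atom from O9. Neither the benzene ring nor the methoxy group appears among the bonds that change.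

Two bonds form between the molecules. C5-C6 forms between the two carbons that carry hydrogen. O9-C4 forms between the formally negative oxygen and the carbon with the methylene. C5-N3 drops to a double bond, and C6-C4 drops to a double bond as well. N3-O9 is drawn single on both sides. At the saddle point, C5, N3, O9, C4 and C6 form a ring of five atoms.

What is new in the product is a five-membered ring, drawn with both formal charges gone. C4 now bears O9 and the methylene, while C5 and C6 each still carry their hydrogen.

Both barriers are electronic energies in the gas phase, counted from the separated molecules, on geometries from B3LYP-D3(BJ)/def2-SVP. From M06-2X/def2-TZVP to ωB97M-V/def2-TZVP this step's barrier goes from 17.7 kcal/mol to 15.3 kcal/mol: by -2.4 kcal/mol. Among the 117 steps of its class computed alike the median move is -3.0 kcal/mol; between -3.8 kcal/mol and -1.5 kcal/mol lie eight of ten: this step lies inside that span. For a next step of this class computed alike: add the class's median to the barrier at M06-2X/def2-TZVP and allow for 1.5 kcal/mol: in eight of ten or more of these steps the sum lay that near the barrier at ωB97M-V/def2-TZVP. For this step the sum is 14.7 kcal/mol and the barrier at ωB97M-V/def2-TZVP 15.3 kcal/mol: 0.6 kcal/mol apart, within the allowance; taken as it is, the barrier at M06-2X/def2-TZVP misses that at ωB97M-V/def2-TZVP by 2.4 kcal/mol; this step is one of the 117 steps counted.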